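In `CC(C)(C)O[C@@H:6]([O:2][CH:4]=[CH2:1])[CH:8]=[CH2:9]` the carbon C6 carries four different neighbours: a hydrogen, the tert-butoxy oxygen, the vinyl ether oxygen O2 and the vinyl carbon C8. O2 leads on to C4, which is doubly bonded to the methylene end C1; C8 is doubly bonded to the methylene end C9. The chain C1, C4, O2, C6, C8, C9 is therefore an allyl vinyl ether unit, with the tert-butoxy group placed on the carbon that holds the ether oxygen. In the product `CC(C)(C)O/[CH:6]=[CH:8]\[CH2:9][CH2:1][CH:4]=[O:2]` the two methylene ends are joined and O2 belongs to an aldehyde. Reading one drawing against the other, C1-C9 forms and O2-C6 breaks. C4-O2 rises to a double bond and C6-C8 rises to a double bond, while C1-C4 drops to a single bond and C8-C9 drops to a single bond. The tert-butoxy oxygen stays on C6 throughout and ends on an enol ether carbon. At the saddle point the reacting atoms form a ring of six atoms in a chair shape.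

How high does this saddle point lie, and from which starting point is the height counted? Does the answer depend on the method that evaluates the same geometries, and on the medium placed around them? A convention comes before any value: unless something else is named, an energy here is an electronic energy at ωB97M-V/def2-TZVP on geometries from B3LYP-D3(BJ)/def2-SVP in the gas phase, and a barrier is counted from the reactant at its lowest located minimum. Under that convention the rearrangement has a barrier in electronic energy above the reactant at its lowest located minimum at ωB97M-V/def2-TZVP//B3LYP-D3(BJ)/def2-SVP in the gas phase that comes to 30.0 kcal/mol. There is only one reacting molecule, yet the path itself ends in a minimum on the reactant side, and this is a starting point of its own. Counted from there, the step shows a barrier in electronic energy above the minimum at the reactant end of the path at ωB97M-V/def2-TZVP//B3LYP-D3(BJ)/def2-SVP in the gas phase that comes to 30.0 kcal/mol.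

Next comes the method. The structures are kept as they are and only the energy evaluation is exchanged: on the geometries optimised at B3LYP-D3(BJ)/def2-SVP, the saddle point's and those of the minima on both sides, the barrier in electronic energy above the reactant at its lowest located minimum in the gas phase comes to 23.5 kcal/mol at B3LYP-D3(BJ)/def2-SVP, 22.0 kcal/mol at B3LYP-D3(BJ)/def2-TZVP, 30.8 kcal/mol at M06-2X/def2-TZVP and 30.0 kcal/mol at ωB97M-V/def2-TZVP. Against the geometry's own method, going from B3LYP-D3(BJ)/def2-SVP to B3LYP-D3(BJ)/def2-TZVP//B3LYP-D3(BJ)/def2-SVP, in electronic energy in the gas phase, lowers the barrier, counted from the reactant at its lowest located minimum, by 1.5 kcal/mol. With the other functional, going from B3LYP-D3(BJ)/def2-SVP to M06-2X/def2-TZVP//B3LYP-D3(BJ)/def2-SVP, in electronic energy in the gas phase, raises the barrier, counted from the reactant at its lowest located minimum, by 7.3 kcal/mol.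

The medium is the remaining variable. For toluene, going from the gas phase to the SMD (solvation model based on density) continuum model of toluene at B3LYP-D3(BJ)/def2-SVP, in electronic energy, lowers the barrier, counted from the reactant at its lowest located minimum, by 1.2 kcal/mol. For acetonitrile, going from the gas phase to the SMD (solvation model based on density) continuum model of acetonitrile at B3LYP-D3(BJ)/def2-SVP, in electronic energy, lowers the barrier, counted from the reactant at its lowest located minimum, by 1.9 kcal/mol. In the second description of acetonitrile, going from the gas phase to a conductor-like polarizable continuum model of acetonitrile at B3LYP-D3(BJ)/def2-SVP, in electronic energy, lowers the barrier, counted from the reactant at its lowest located minimum, by 1.9 kcal/mol.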